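`CC(C)/[CH:5]=[S+:1]/[O-:8].C[C:2](C=O)=[CH2:7]>>CC(C)[C@H:5]1[S:1][O:8][C@@:2](C)(C=O)[CH2:7]1`

`CC(C)/[CH:5]=[S+:1]/[O-:8].CS(=O)(=O)[C:2](C)=[CH2:7]>>CC(C)[C@@H:5]1[S:1][O:8][C@:2](C)(S(C)(=O)=O)[CH2:7]1`

As drawn, from left to right, either reaction is a 1,3-dipolar cycloaddition of a sulfine (a thiocarbonyl oxide) to an alkene.

The sulfine is the same in the formyl member and the methylsulfonyl member: C5 carries a hydrogen and an isopropyl group and is double-bonded to S1, which bears a formal positive charge, and S1 is bonded to O8, which bears a formal negative charge. The alkene is built the same way in both members up to one place: C7 is a plain methylene end, double-bonded to C2, and C2 carries a methyl group. Two bonds form, C5-C7 and O8-C2, so the three atoms of the sulfine and the two of the alkene close into one ring. C5-S1 drops to a single bond, and C7-C2 drops to a single bond. No atom leaves. The one group that is changed is the second substituent on C2: a formyl group in the formyl member, a methylsulfonyl group in the methylsulfonyl member. It sits directly on a reacting atom, the one that takes the new bond to O8, and it stays outside the ring. Each product is a neutral five-membered ring running S1, O8, C2, C7, C5, with the isopropyl group on C5 and both the methyl group and the changed group on C2.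

The numbers compared are electronic energies in the gas phase; the energies at both levels rest on the geometries optimised at B3LYP-D3(BJ)/def2-SVP; both members' barriers are counted from the separated molecules; gaps of 1.0 kcal/mol or less are left uncalled. The members are compared by their endo transition states, and the exo ones are left out.

The barriers at M06-2X/def2-TZVP are 16.7 kcal/mol for the formyl member and 14.7 kcal/mol for the methylsulfonyl member: the methylsulfonyl member has the lower barrier, by 2.0 kcal/mol.

For the formyl member the barrier at ωB97M-V/def2-TZVP is 17.1 kcal/mol, for the methylsulfonyl member it is 14.8 kcal/mol; the gap is 2.3 kcal/mol, and the lower barrier is the methylsulfonyl member's.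

Set against M06-2X/def2-TZVP, ωB97M-V/def2-TZVP moves the formyl member's barrier by +0.4 kcal/mol and the methylsulfonyl member's by +0.1 kcal/mol: the gap (the methylsulfonyl member's barrier less the formyl member's) goes from -2.0 kcal/mol to -2.3 kcal/mol and so moves by 0.3 kcal/mol.

Taking the counted pairs of the class together, 481 pairs of 378 reactions, by size, the median move is 0.3 kcal/mol for a barrier and 0.2 kcal/mol for a gap, and eight gaps of ten move by 0.4 kcal/mol or less; of the 337 pairs whose gap is called at M06-2X/def2-TZVP, the order at ωB97M-V/def2-TZVP is the same in 320, the reverse in none and too close to call in 17; this pair is one of those counted.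

For a further pair of this class, the gap at ωB97M-V/def2-TZVP is estimated as the gap at M06-2X/def2-TZVP, plus or minus 0.4 kcal/mol in eight cases of ten; a single barrier moves further, though by less than twice as much: 0.3 kcal/mol in the median against 0.2 kcal/mol; how true either level is lies outside these numbers.

Here the gap moves by 0.3 kcal/mol, which is within the allowance of 0.4 kcal/mol; the pair's order holds: the methylsulfonyl member has the lower barrier at M06-2X/def2-TZVP and at ωB97M-V/def2-TZVP.

How often such an estimate holds was counted on some computed cases of the class; for further cases it may hold less often.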